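`COC(=O)[C:7]1=[CH:2][C@@H:1]2[C@@H](c3cccs3)C[C@H:3]1[O:4][C:5]2=O`

The methyl ester group sits on C7, and a thiophene ring, joined through the carbon next to sulfur, sits on the carbon bonded to C1 in this reaction: `COC(=O)[C:7]1=[CH:2][C@@H:1]2[C@@H](c3cccs3)C[C@H:3]1[O:4][C:5]2=O>>COC(=O)[C:7]1=[CH:3]C[C@H](c2cccs2)[CH:1]=[CH:2]1.O=[C:5]=[O:4]`. As drawn, from left to right, this step is a retro-Diels-Alder loss of carbon dioxide from the bicyclic adduct of a 2-pyrone and an alkene. C1 and C3 are the two bridgehead carbons of the bicyclic reactant, each bearing one hydrogen, and three bridges of two atoms link them. The lactone bridge runs from C1 through the carbonyl carbon C5 to the ring oxygen O4 and on to C3. The alkene bridge runs from C1 through C2, which bears one hydrogen, to C7 and on to C3. The saturated bridge runs from C1 through the carbon with the thiophene and a methylene to C3. Two bonds break, C1-C5 and C3-O4, and the lactone bridge leaves as carbon dioxide, in which O4-C5 rises to a double bond. On the carbon framework, C1-C2 rises to a double bond, C7-C3 rises to a double bond, and C2-C7 drops to a single bond. The new ring is a cyclohexadiene with its two double bonds joined through C2-C7: C1, C2 and C3 are alkene carbons with one hydrogen each, and C7 is the alkene carbon with the ester. Geometries from B3LYP-D3(BJ)/def2-SVP; on them electronic energies in the gas phase, barriers from the reactant at its lowest located minimum. +6.9 kcal/mol: by so much this step's barrier moves from B3LYP-D3(BJ)/def2-SVP, 32.4 kcal/mol, to ωB97M-V/def2-TZVP, 39.3 kcal/mol. Over 244 steps of the class, computed alike, that change has a median of +6.9 kcal/mol; its middle eight tenths run from +6.3 kcal/mol to +7.3 kcal/mol: this step lies inside that span. For a next step computed alike expect the barrier at ωB97M-V/def2-TZVP within 0.6 kcal/mol of its barrier at B3LYP-D3(BJ)/def2-SVP plus the class's median: of the steps counted, eight of ten or more bear that out. With nothing added this step's barriers at B3LYP-D3(BJ)/def2-SVP and at ωB97M-V/def2-TZVP lie 6.9 kcal/mol apart; once the median is added the distance is 0.0 kcal/mol (the sum: 39.3 kcal/mol): within the allowance. This step is one of the 244 steps counted.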